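`C[C:5]1([CH3:10])C[C-:8](O)[NH+:1]=[N:6]1`

Look with me at C10-C5, a bond that breaks when you turn from the starting molecule to the next drawing. The starting molecule is `CC1(C)C[C-](O)[NH+]=N1`, and written with labels on the atoms that matter it is `C[C:5]1([CH3:10])C[C-:8]([OH:7])[NH+:1]=[N:6]1`. What do you see in it? A ring of five atoms, two of them nitrogen. C5 is a ring carbon that bears two methyl groups, and C10 is the carbon of one of them. Next to C5 in the ring stands N6, drawn with a double bond to N1. N1 bears a hydrogen and a formal positive charge. On the other side of N1 stands C8, which bears a formal negative charge and the hydroxyl group, oxygen O7 with hydrogen H7 on it. A methylene group between C8 and C5 completes the ring.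

What does the opening step do with the methyl group? In step 1 C8-C10 forms and C10-C5 breaks. That gives `CC1=NNC(C)(O)C1`, with labels `C[C:5]1=[N:6][NH:1][C:8]([OH:7])([CH3:10])C1`. Read it against the reactant. C10 is now bonded to C8, which carries the methyl group beside the hydroxyl group and has no formal charge. C5 keeps one methyl group, and C5-N6 rises to a double bond. N1 has its hydrogen, single bonds to both ring neighbours, and no formal charge. Has the ring opened? No, you count five atoms in it as before.

Between these two pictures stands the saddle point. Where is the methyl carbon there? The optimised structure has C8-C10 at 2.41 Å and C10-C5 at 2.18 Å at the saddle point of step 1. Lengths are one measure, and bond orders are another, so take a note on what they mean here: the bond orders are of Wiberg's kind, in the IAO basis and the charges are IAO charges, at B3LYP-D3(BJ)/def2-SVP on the data set's geometries. For the two bonds of the methyl carbon the calculation finds a bond order of 0.31 for C8-C10 at the saddle point of step 1 and a bond order of 0.45 for C10-C5. The two ring bonds beside them show a bond order of 1.29 for C8-N1 and a bond order of 1.43 for C5-N6.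

How high does this saddle point stand? Two notes come before the number. A barrier counts from the side before its step, each molecule optimised on its own; all energies are electronic energies, without zero-point or thermal corrections, at B3LYP-D3/TZVP in the gas phase. A trained classifier tied each saddle point to its reaction in the RGD1 data set, which reports no path followed from any of them at a DFT level; the energies, at B3LYP-D3/TZVP, are the set's own; bond orders and charges are ours, at B3LYP-D3(BJ)/def2-SVP on its geometries. For the methyl shift you then have a barrier of 40.3 kcal/mol for step 1. Its balance is a reaction energy of -34.1 kcal/mol for step 1, and the way back has a reverse barrier of 74.4 kcal/mol for step 1.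

Now the labels have to carry over into a new entry. A methyl group has three like hydrogens, and the starting molecule had two like methyl groups. Which of such like atoms carries a label? One atom, one label, from the first structure to the last: that is our bookkeeping. Among like atoms of a molecule the calculations do not say which one carries a label on.

Take `C[C:5]1=[N:6][NH:1][C:8]([CH3:10])([OH:7])C1` as the reactant of the second step and look at C8. It has four single bonds: to the methyl carbon C10, to the oxygen O7 with H7 on it, to N1 and to the ring methylene group. Which of these change? In step 2 C10-H7 forms and O7-H7 and C8-C10 break. The products are `CC1=NNC(=O)C1` and `C`, with labels `C[C:5]1=[N:6][NH:1][C:8](=[O:7])C1` and `[CH4:10]`. The small one is methane, C10 with its three hydrogens and the former H7 as the fourth. In the ring product C8-O7 rises to a double bond, and a carbonyl group stands where the hydroxyl and methyl groups stood. You count five ring atoms here too.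

What shape has the saddle point of the second step? The reacting atoms C8, O7, H7 and C10 form a ring of four atoms. Where does H7 stand between oxygen and carbon? In that picture you find C10-H7 at 1.58 Å and O7-H7 at 1.15 Å and C8-C10 at 2.29 Å at the saddle point of step 2. In bond orders it holds a bond order of 0.29 for C10-H7, a bond order of 0.45 for O7-H7 and a bond order of 0.28 for C8-C10. The carbon-oxygen bond comes with a bond order of 1.16 for C8-O7. And the height? The computed answer is a barrier of 72.7 kcal/mol for step 2. Beside it stand a reaction energy of -8.6 kcal/mol for step 2 and, for the way back, a reverse barrier of 81.3 kcal/mol for step 2.

From the first structure to the last, by the labels: C10-H7 is there at the end and was not at the start; C10-C5 and O7-H7 were there at the start and are not at the end; C8-C10 forms and breaks again on the way.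

Both steps are told, and you can lay them end to end. Each step is an entry of its own in the data set; we have joined them: one entry's product is the next entry's reactant, and its energies in the two entries agree within 0.05 kcal/mol. Whether a molecule would take this road, the numbers do not say.

Begin with the two barriers set against each other. Step 2 has the largest barrier, 72.7 kcal/mol, which is also the largest rise to any later saddle point: judged by electronic energy, it is the slowest step of this chain. Mind the next point: the slowest step of this chain is not its highest point: step 2 has the largest barrier, and the highest point is the saddle point of step 1.

Now the heights, all on one scale. For the second saddle point: the product of step 1 lies 34.1 kcal/mol below the starting molecule; step 2's barrier is 72.7 kcal/mol; so its saddle point lies 38.6 kcal/mol above the starting molecule. For the last side: the end of this chain lies 42.7 kcal/mol below the starting molecule. And finally, the highest point of this chain is the saddle point of step 1, 40.3 kcal/mol above the starting molecule.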